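For the step `COC(=O)[C@:7]12[C@@H](C3CC3)C[C@H:4]([CH:8]=[CH:1]1)[O:5][C:9]2=O>>COC(=O)[C:7]1=[CH:1][CH:8]=[CH:4]C[C@@H]1C1CC1.O=[C:9]=[O:5]`, how far along its path does the saddle point lie, and where does that place it among the steps of its class?

C7-C9 and C4-O5 are the two bonds that have to break, and the drawing shows no bond that has to form between atoms that start apart. The reactant `COC(=O)[C@@:7]12[CH:1]=[CH:8][C@@H:4](C[C@@H]1C1CC1)[O:5][C:9]2=O` is a bicyclic lactone with C7 and C4 as its bridgehead carbons. Three bridges of two atoms each connect these bridgeheads: the alkene pair C1 and C8, the lactone pair C9 and O5, and a saturated pair made up of a methine carbon on the side of C7 and a methylene carbon on the side of C4. The products are carbon dioxide, `O=C=O`, and `COC(=O)C1=CC=CC[C@@H]1C1CC1`, a six-membered carbocycle with two double bonds in the ring.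

As drawn, from left to right, this step is a retro-Diels-Alder loss of carbon dioxide from the bicyclic adduct of a 2-pyrone and an alkene.

Breaking C7-C9 takes the carbonyl carbon C9 off C7, and breaking C4-O5 takes O5 off C4. C9 and O5 depart as one molecule, with C9 still holding its carbonyl oxygen, and O5-C9 rises to a double bond. In the carbocycle that stays, C7-C1 rises to a double bond, C8-C4 rises to a double bond, and C1-C8 drops to a single bond. The ring atoms C7, C1, C8 and C4 then form a chain of two double bonds joined by a single bond.

Now the groups at these atoms. C7 carries a methyl ester group in reactant and product alike; in the reactant its other neighbours are C1, C9 and the methine carbon, and in the product the ester group stands on the double bond C7-C1. The methine carbon next to C7 bears a cyclopropyl group and one hydrogen, and it keeps both in the product. C1 and C8 bear one hydrogen each. C4 bears one hydrogen, and its carbon neighbours are C8 and the methylene carbon. The hydrogen on C4 stays in place and becomes a hydrogen on the double bond C8-C4. C4 thus carries a hydrogen at the position where C7 carries the ester group.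

Energies are electronic, at B3LYP-D3(BJ)/def2-SVP in the gas phase, counted from the minimum at the reactant end of the path; how far a bond has come means the share made of its change in Wiberg bond order between the path's two ends. 28.7 kcal/mol up to the saddle point, -14.5 kcal/mol from end to end of the path. The saddle point has C7-C9 at 1.83 Å (bond order 0.55) and C4-O5 at 2.14 Å (bond order 0.28). The 246 steps of its class, computed alike, have a median of 54% for how far the two breaking bonds have come at the saddle point, and eight of ten lie between 53% and 55%; here it is 54% on the mean: this step lies at that median. Of these steps the half with a reaction energy of -9.5 kcal/mol or under has its saddle points at a median of 54%, the other half at 54%: within a point of each other: in this class the two halves do not part; this step is of the more downhill half. Beside two other classes computed alike, from the most downhill on, each with its median reaction energy and the median of how far the bonds have come at its saddle points: 105 steps of the kind a 1,3-dipolar cycloaddition of a carbonyl oxide to an alkene: -52.4 kcal/mol, 21%; this step's own class, 246 steps: -9.5 kcal/mol, 54%; 162 steps of the kind a 1,3-shift of a silyl group from nitrogen to oxygen: +4.6 kcal/mol, 52%. Over the steps of this step's class the bond in C7-C9's place is the further along at the saddle point in 0 of every 100, the one in C4-O5's place in 100; in 0 the two are level or no call can be made; in this step C4-O5 is the further along. Within one point of the median of this step's class: there lie eight of ten or more of its steps, and so much a next step of the class has to allow for. On the same geometries the more reliable ωB97M-V/def2-TZVP gives this step a barrier of 35.9 kcal/mol and a reaction energy of -10.0 kcal/mol.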